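Read the reactant `[H]/N=[C:2](C)/[N:7]=[C:9](/CC)[O:3]C` from the middle outward. N7 is the hinge: it is singly bonded to C2 and doubly bonded to C9. C2 carries a methyl group and an imine nitrogen with its hydrogen. C9 carries an ethyl group and the methoxy oxygen O3. The products are `[H]/N=[C:2](\C)[O:3]C` and `CC[C:9]#[N:7]`. The methoxy group sits on C2 in the one, and C9 and N7 make up the cyano group of the other. So C2-O3 forms, while N7-C2 breaks and C9-O3 breaks. The four reacting atoms C2, N7, C9 and O3 form a ring of four atoms at the transition state.

What does that small ring look like at the saddle point? How far has each bond changed there, and what does the swap cost?

The RGD1 data set gives the saddle point and the energies: electronic energies at B3LYP-D3/TZVP in the gas phase, each side as the set optimised it, each molecule on its own. Ours, on the set's geometries, are the bond orders (Wiberg, IAO basis) and the IAO charges, at B3LYP-D3(BJ)/def2-SVP. The set assigned the saddle point to this reaction with a trained classifier, and it reports no path followed from it at a DFT level.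

The optimised saddle point shows 1.77 Å for C2-O3 and 1.92 Å for N7-C2 and 1.72 Å for C9-O3 at the transition state. The oxygen is held between two carbons, and the bond orders put figures on its two contacts: the calculation finds a bond order of 0.51 for C2-O3 and a bond order of 0.51 for C9-O3. On the bond from the hinge nitrogen to the amidine carbon: the bond order of C9-O3 at the transition state, 0.51, is larger than that of N7-C2, 0.41. The link that turns into the nitrile shows a bond order of 2.27 for C9-N7 at the transition state.

How far has each bond come as a share of its own change? For the new bond, C2-O3 stands at 47% of its change in bond order, and for the bond to nitrogen, N7-C2 stands at 64% of its change in bond order. Setting these two side by side, at the transition state, C2-O3 is less advanced than N7-C2. Across the set, the three forming and breaking bonds have made 54% of their change in bond order on average at the transition state, and the saddle point is central.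

Now the energies. The computed price of the four-membered arrangement is a 68.7 kcal/mol barrier above the reactant. Comparing the two sides gives a 3.8 kcal/mol reaction energy. For the back reaction, adding the imidate to the nitrile, there is a 64.8 kcal/mol reverse barrier above the separate products.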